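Let us put on the board what the forecaster could see, and what it could see nothing of. It had the two reactants, `C=C=C=C` and `NC=O`, the two products, `C=CC=C` and `N=C=O`, and the list of bonds that change. It had no geometry of the saddle point, no energy, no bond order.

We read the drawing ourselves before we turn to the forecast. With labels the step is `C=[C:4]=[C:2]=C.O=[CH:5][NH2:9]>>C=[CH:4][CH:2]=C.O=[C:5]=[NH:9]`. C2 and C4 are the two inner carbons of the four-carbon chain. H5 sits on the carbonyl carbon C5, and H9 sits on N9, which is bonded to C5. Between the reactant picture and the product picture, C5-H5 breaks and H5-C2 forms. In the same comparison N9-H9 breaks and H9-C4 forms. The reacting atoms C4, H9, N9, C5, H5 and C2 make a ring of six atoms at the transition state.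

Now the forecast. The forecaster pictured a double hydrogen transfer in a single cyclic array, with four partial bonds at once. It reasoned that the step should release energy, since the cumulated chain was thought to be high in energy and the diene should gain from conjugation. It expected the barrier to be large all the same, because two bonds to hydrogen would have to stretch in one motion. The forecaster inferred from the expected energy release that the saddle point should not resemble the products, and its committed guess was a central transition state. It expected both donor bonds to be visibly stretched, each hydrogen still sitting closer to the atom it leaves. For each of the two breaking bonds it guessed a length, and for the barrier a height.

We turn to the calculation, geometry before energy. At the saddle point the calculation gives 1.35 Å for H5-C2 and 1.50 Å for H9-C4 and 1.33 Å for C5-H5 and 1.20 Å for N9-H9 at the transition state. For the bond orders we need a convention: the charges are IAO charges and the bond orders are of Wiberg's kind, in the IAO basis, at B3LYP-D3(BJ)/def2-SVP on the data set's geometries. On the side of H5 the calculation gives a C5-H5 bond order of 0.46 at the transition state and an H5-C2 bond order of 0.45. On the side of H9 it gives an N9-H9 bond order of 0.55 and an H9-C4 bond order of 0.34. For each hydrogen we can set its two bonds side by side: at the transition state, C5-H5 and H5-C2 are about equally far along, and at the transition state, N9-H9 and H9-C4 are about equally far along. Over the whole ring, on average the four forming and breaking bonds stand at 42% of their change in bond order at the transition state. For the two remaining bonds of the ring the calculation gives an N9-C5 bond order of 1.52 and a C2-C4 bond order of 1.44.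

Now we need energies, and a word on how they are counted: energies are given in electronic energy at B3LYP-D3/TZVP in the gas phase, unless something else is named, and a barrier is counted from the separate reactants, each as the data set optimised it on its own. The energies are the RGD1 data set's own, at B3LYP-D3/TZVP; the set assigned the saddle point to this reaction with a trained classifier and reports no path followed from it at a DFT level; bond orders and charges are ours, at B3LYP-D3(BJ)/def2-SVP on the data set's geometries. The calculation gives a barrier of 50.1 kcal/mol in electronic energy at B3LYP-D3/TZVP in the gas phase (above the separate reactants, each as the data set optimised it on its own). For the balance of the two sides it gives a reaction energy of -30.3 kcal/mol in electronic energy at B3LYP-D3/TZVP in the gas phase (between the molecules of the two sides, each as the data set optimised it on its own). For the back reaction it gives an 80.4 kcal/mol reverse barrier in electronic energy at B3LYP-D3/TZVP in the gas phase (above the separate products, each as the data set optimised it on its own).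

That leaves the verdicts, guess by guess. On the character of the saddle point: the blind forecast that the transition state would be central holds: the transition state is central. On the bond from the carbonyl carbon to its hydrogen: the blind forecast of 1.40 Å for C5-H5 at the transition state came out 0.07 Å too long, which counts as a hit. On the bond from nitrogen to its hydrogen: the forecast of 1.22 Å for N9-H9 came out 0.02 Å too long, which counts as a hit. On the height: the blind forecast of 38.0 kcal/mol for the barrier in electronic energy at B3LYP-D3/TZVP in the gas phase (above the separate reactants, each as the data set optimised it on its own) came out 12.1 kcal/mol too low.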